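What can be read off the drawing before any number is asked for? The reactant `[NH2:7][CH:10]([NH2:9])[CH:2](N)[CH:11]=[O:5]` has an aldehyde group, C11 with O5, on C2. C2 also bears an amino group, and it is bonded to C10, which carries two amino groups. Written with the labels of channel 2, the step is `N[CH:2]([CH:11]=[O:5])[CH:10](N)[NH2:9]>>[H]/[N:9]=[CH:10]\N.N/[CH:2]=[CH:11]\[OH:5]`; with those of channel 1 it is `N[CH:2]([CH:11]=[O:5])[CH:10](N)[NH2:7]>>[H]/[N:7]=[CH:10]\N.N/[CH:2]=[CH:11]/[OH:5]`.

Which bonds must change? In channel 2, C10-C2 breaks, N9-H9 breaks and O5-H9 forms. C10-N9 rises to a double bond, C2-C11 rises to a double bond, and C11-O5 drops to a single bond. Channel 1 has the same list with the other amino group of C10 as the source of the hydrogen: N7-H7 breaks and O5-H7 forms. In both, the reacting atoms form a ring of six atoms at the transition state. Both give `[H]/N=C\N`. Where is the fork, then? It lies in the second product: `N/C=C\O` in channel 2, with the amino group and the hydroxyl group on the same side of the new double bond, and `N/C=C/O` in channel 1, with the two on opposite sides.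

What would one say from the structures alone? The forecaster reasoned that the electronic side of the two channels should be alike, since the same fragment leaves and the same oxygen takes the hydrogen. It thought that the difference would lie in where the amino group on C2 stands with respect to O5. In channel 2 that group was expected to sit close to the oxygen and to offer it a stabilising contact through one of its own hydrogens. In channel 1 the forecaster pictured the group turned away, where it could give no such help. The forecaster expected that channel 2 would have the lower barrier.

To test this one has to know what is being counted: energies are given in electronic energy at B3LYP-D3/TZVP in the gas phase, unless something else is named, and a barrier is counted from the reactant as the data set optimised it on its own. The energies are the RGD1 data set's own, at B3LYP-D3/TZVP; the set assigned each saddle point to its reaction with a trained classifier and reports no path followed from any of them at a DFT level; bond orders and charges are ours, at B3LYP-D3(BJ)/def2-SVP on the data set's geometries. On the two barriers: the blind forecast that channel 2 would have the lower barrier does not hold: the barrier in electronic energy at B3LYP-D3/TZVP in the gas phase (above the reactant as the data set optimised it on its own) on channel 1, 25.0 kcal/mol, and that on channel 2, 25.6 kcal/mol, are about the same. The gap itself is the next thing to ask for: the barrier in electronic energy at B3LYP-D3/TZVP in the gas phase (above the reactant as the data set optimised it on its own) of channel 2 and that of channel 1 lie 0.6 kcal/mol apart, which counts as about the same. As to a ranking, channel 1 and channel 2 lie too close to name a winner.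

Do the two product sides differ in energy? Here the reaction energy in electronic energy at B3LYP-D3/TZVP in the gas phase (between the molecules of the two sides, each as the data set optimised it on its own) on channel 1, 20.6 kcal/mol, is higher than that on channel 2, 18.0 kcal/mol.

What sets the two saddle points apart? That question needs a measure: by bond order is meant the Wiberg bond order in the IAO basis, by charge the IAO charge, at B3LYP-D3(BJ)/def2-SVP on the data set's geometries. For channel 2, C10-C2 has made 75% of its change in bond order at the transition state of channel 2, while O5-H9 has made 15% of its change in bond order and N9-H9 has made 17% of its change in bond order. Set against the hydrogen's new bond, at the transition state of channel 2, C10-C2 is further along than O5-H9, and at the transition state of channel 2, N9-H9 is less advanced than C10-C2. Overall, the transition state of channel 2 is early.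

How does the same count look for channel 1? There C10-C2 has made 81% of its change in bond order at the transition state of channel 1, O5-H7 has made 27% of its change in bond order, and N7-H7 has made 29% of its change in bond order. For the two bonds to the hydrogen, N7-H7 and O5-H7 are about equally far along at the transition state of channel 1; and at the transition state of channel 1, O5-H7 is less advanced than C10-C2. Overall, the transition state of channel 1 is central.

Side by side, for the breaking carbon-carbon bond, the share of its change in bond order that C10-C2 has made at the transition state of channel 1, 81%, is larger than that at the transition state of channel 2, 75%. And what of the charge on the carbon that leaves with its two nitrogens? The calculation finds that the charge on C10 at the transition state of channel 2, 0.13 e, is more negative than that at the transition state of channel 1, 0.17 e.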